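On the five-membered ring of `CO[C:6]1=[CH:8]C[CH:7]=[CH:4]1`, C6 carries a methoxy group and is double-bonded to C8. A methylene group links C8 to C7, and C7 is double-bonded to C4, which is joined to C6. In `CCC[CH:5]=[O:3]`, C5 carries a propyl chain and is double-bonded to O3.

What do these two molecules do? The step as drawn is `CO[C:6]1=[CH:8]C[CH:7]=[CH:4]1.CCC[CH:5]=[O:3]>>CCC[C@@H:5]1[C@@H:7]2C[C@@H:8]([C:6](OC)=[CH:4]2)[O:3]1`.

The step drawn here, read from left to right, is a hetero-Diels-Alder reaction of a diene with a heterodienophile.

Two bonds form, C7-C5 and C8-O3. C4-C6 rises to a double bond, while C7-C4, C6-C8 and C5-O3 each drop to a single bond. The saddle point is exo, and the reacting atoms form a ring of six atoms.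

How high should the barrier be, and how far downhill should the step go? The forecaster reasoned that the methoxy group should concentrate electron density on C8. It argued that the electron-poor C5 should then pair with C8, and that this path, with O3 going to C8, would be mismatched. The forecaster concluded that the barrier should sit above that of the same ring without the methoxy group. The strong carbonyl pi bond was thought to add to the cost. For the overall energy, the forecaster reasoned that two sigma bonds would replace two pi bonds. It expected the strong carbonyl pi bond to limit the energy released. The forecaster expected a downhill reaction.

First the convention: unless something else is named, barriers are counted from the separated molecules and given in electronic energy, in the gas phase, at ωB97M-V/def2-TZVP//B3LYP-D3(BJ)/def2-SVP. On that footing the calculation finds a barrier of 26.2 kcal/mol in electronic energy above the separated molecules at ωB97M-V/def2-TZVP//B3LYP-D3(BJ)/def2-SVP in the gas phase. The blind forecast of 25.0 kcal/mol for the barrier in electronic energy above the separated molecules at ωB97M-V/def2-TZVP//B3LYP-D3(BJ)/def2-SVP in the gas phase was 1.2 kcal/mol too low, which counts as a hit.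

What becomes of this number in other kinds of energy? The first move away from the bare value brings a barrier of 28.6 kcal/mol in electronic energy with zero-point energy above the separated molecules at ωB97M-V/def2-TZVP//B3LYP-D3(BJ)/def2-SVP in the gas phase. The enthalpy of activation is the heat content of the saddle point minus that of the separated molecules, with vibrations and thermal motion counted in. For this quantity the calculation arrives at a barrier of 27.7 kcal/mol in enthalpy above the separated molecules at ωB97M-V/def2-TZVP//B3LYP-D3(BJ)/def2-SVP in the gas phase. Next comes a barrier of 41.8 kcal/mol in free energy (harmonic, 1 atm) above the separated molecules at ωB97M-V/def2-TZVP//B3LYP-D3(BJ)/def2-SVP in the gas phase. A different treatment of the low modes gives a barrier of 42.4 kcal/mol in free energy (low modes after Grimme, 1 atm) above the separated molecules at ωB97M-V/def2-TZVP//B3LYP-D3(BJ)/def2-SVP in the gas phase. The change of standard state gives a barrier of 39.9 kcal/mol in free energy (harmonic, 1 M) above the separated molecules at ωB97M-V/def2-TZVP//B3LYP-D3(BJ)/def2-SVP in the gas phase. With both changes in place, the figure is a barrier of 40.5 kcal/mol in free energy (low modes after Grimme, 1 M) above the separated molecules at ωB97M-V/def2-TZVP//B3LYP-D3(BJ)/def2-SVP in the gas phase.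

What does the method do to the barrier? Keeping the structures of the saddle point and of the minima on both sides as B3LYP-D3(BJ)/def2-SVP gave them, the barrier in electronic energy above the separated molecules in the gas phase is 21.7 kcal/mol at B3LYP-D3(BJ)/def2-SVP, 25.6 kcal/mol at B3LYP-D3(BJ)/def2-TZVP, 23.4 kcal/mol at M06-2X/6-31G(d) and 26.2 kcal/mol at ωB97M-V/def2-TZVP. Set against the geometry's own level, going from B3LYP-D3(BJ)/def2-SVP to B3LYP-D3(BJ)/def2-TZVP//B3LYP-D3(BJ)/def2-SVP, in electronic energy in the gas phase, raises the barrier, counted from the separated molecules, by 3.9 kcal/mol. In the same comparison, going from B3LYP-D3(BJ)/def2-SVP to M06-2X/6-31G(d)//B3LYP-D3(BJ)/def2-SVP, in electronic energy in the gas phase, raises the barrier, counted from the separated molecules, by 1.7 kcal/mol.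

What does a continuum around the molecules do? The barrier, counted from the separated molecules, moves by 0.5 kcal/mol on the way from the gas phase into a conductor-like polarizable continuum model of toluene, at B3LYP-D3(BJ)/def2-SVP, in electronic energy: the two values count as about the same, while the barrier, counted from the separated molecules, rises by 1.5 kcal/mol on the way from the gas phase into the SMD (solvation model based on density) continuum model of toluene, at B3LYP-D3(BJ)/def2-SVP, in electronic energy. The barrier, counted from the separated molecules, moves by 0.9 kcal/mol on the way from the gas phase into a conductor-like polarizable continuum model of acetonitrile, at B3LYP-D3(BJ)/def2-SVP, in electronic energy: the two values count as about the same, while the barrier, counted from the separated molecules, rises by 1.6 kcal/mol on the way from the gas phase into the SMD (solvation model based on density) continuum model of acetonitrile, at B3LYP-D3(BJ)/def2-SVP, in electronic energy.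

Where does the step lead? The path ends with a reaction energy of -1.3 kcal/mol in electronic energy between the minima at the two ends of the path at ωB97M-V/def2-TZVP//B3LYP-D3(BJ)/def2-SVP in the gas phase. The geometry's own level has a reaction energy of 1.5 kcal/mol in electronic energy between the minima at the two ends of the path at B3LYP-D3(BJ)/def2-SVP in the gas phase. The overall balance stands at a reaction energy of -11.0 kcal/mol in electronic energy between the separate, relaxed molecules of the two sides at ωB97M-V/def2-TZVP//B3LYP-D3(BJ)/def2-SVP in the gas phase. The blind forecast of -15.0 kcal/mol for the reaction energy in electronic energy between the separate, relaxed molecules of the two sides at ωB97M-V/def2-TZVP//B3LYP-D3(BJ)/def2-SVP in the gas phase was 4.0 kcal/mol too low.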